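Notes to myself, structures ahead of numbers. The step as drawn: `CC/[CH:1]=[N+:3](/C)[O-:7].C/[CH:2]=[N:9]/C>>CC[C@H:1]1[N:3](C)[O:7][N:9](C)[C@H:2]1C`. C1 carries an ethyl group and a hydrogen, and it is double-bonded to N3. N3 carries a methyl group and O7; N3 bears the formal positive charge and O7 the formal negative one. On the partner, C2 carries a methyl group and a hydrogen, and it is double-bonded to N9, which carries a methyl group of its own. Reading across the arrow, C1-C2 forms and O7-N9 forms, while C1-N3 and C2-N9 each drop to a single bond. The product holds a five-membered ring made of C1, N3, O7, N9 and C2.

The step drawn here, read from left to right, is a 1,3-dipolar cycloaddition of a nitrone to an imine. This way round is one of two ways in which these two partners could add; calculation alone does not settle which way such partners take in an experiment.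

The transition state has the exo shape. It was optimised at B3LYP-D3(BJ)/def2-SVP, as were the minima on both sides, and every other level below is a single point on those geometries. How high is the saddle point, and on which side of zero does the reaction energy fall? How far do those two numbers differ from level to level?

For the energies, here the level is B3LYP-D3(BJ)/def2-SVP in the gas phase, energies are told in electronic energy and a barrier is measured from the separated molecules, save where something else is named. The saddle point stands at a barrier of 25.0 kcal/mol above the separated molecules, in electronic energy at B3LYP-D3(BJ)/def2-SVP in the gas phase. Alongside it comes a 7.2 kcal/mol reaction energy between the separate, relaxed molecules of the two sides, in electronic energy at B3LYP-D3(BJ)/def2-SVP in the gas phase.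

Now the other levels, one at a time. What happens if the basis set stays and the functional is swapped? The saddle point then comes out at a barrier of 26.6 kcal/mol above the separated molecules, in electronic energy at ωB97X-D/def2-SVP//B3LYP-D3(BJ)/def2-SVP in the gas phase. Against the geometry's own level, from B3LYP-D3(BJ)/def2-SVP to ωB97X-D/def2-SVP//B3LYP-D3(BJ)/def2-SVP the barrier, counted from the separated molecules, rises by 1.6 kcal/mol; both barriers are in electronic energy in the gas phase. Beside that barrier stands a 1.1 kcal/mol reaction energy between the separate, relaxed molecules of the two sides, in electronic energy at ωB97X-D/def2-SVP//B3LYP-D3(BJ)/def2-SVP in the gas phase.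

Next, keep that functional and swap the basis set. This single point has a barrier of 30.3 kcal/mol above the separated molecules, in electronic energy at ωB97X-D/6-311+G(d,p)//B3LYP-D3(BJ)/def2-SVP in the gas phase. Set against the starting level, from B3LYP-D3(BJ)/def2-SVP to ωB97X-D/6-311+G(d,p)//B3LYP-D3(BJ)/def2-SVP the barrier, counted from the separated molecules, rises by 5.3 kcal/mol; both barriers are in electronic energy in the gas phase. The reaction energy to note with it is a 6.2 kcal/mol reaction energy between the separate, relaxed molecules of the two sides, in electronic energy at ωB97X-D/6-311+G(d,p)//B3LYP-D3(BJ)/def2-SVP in the gas phase.

Then a different functional and a different basis set at once. What does the saddle point come to here? The answer is a barrier of 27.1 kcal/mol above the separated molecules, in electronic energy at M06-2X/6-31G(d)//B3LYP-D3(BJ)/def2-SVP in the gas phase. For my notes on the shift, from B3LYP-D3(BJ)/def2-SVP to M06-2X/6-31G(d)//B3LYP-D3(BJ)/def2-SVP the barrier, counted from the separated molecules, rises by 2.1 kcal/mol; both barriers are in electronic energy in the gas phase. The two sides stand at a -1.4 kcal/mol reaction energy between the separate, relaxed molecules of the two sides, in electronic energy at M06-2X/6-31G(d)//B3LYP-D3(BJ)/def2-SVP in the gas phase.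

That leaves two single points that share a basis set and differ in functional. Taking the first of them, the saddle point lies at a barrier of 28.5 kcal/mol above the separated molecules, in electronic energy at PBE0-D3(BJ)/def2-TZVP//B3LYP-D3(BJ)/def2-SVP in the gas phase. Its shift: from B3LYP-D3(BJ)/def2-SVP to PBE0-D3(BJ)/def2-TZVP//B3LYP-D3(BJ)/def2-SVP the barrier, counted from the separated molecules, rises by 3.5 kcal/mol; both barriers are in electronic energy in the gas phase. With it goes a 6.2 kcal/mol reaction energy between the separate, relaxed molecules of the two sides, in electronic energy at PBE0-D3(BJ)/def2-TZVP//B3LYP-D3(BJ)/def2-SVP in the gas phase.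

The last single point places the saddle point at a barrier of 31.7 kcal/mol above the separated molecules, in electronic energy at ωB97M-V/def2-TZVP//B3LYP-D3(BJ)/def2-SVP in the gas phase. Once more against the starting level, from B3LYP-D3(BJ)/def2-SVP to ωB97M-V/def2-TZVP//B3LYP-D3(BJ)/def2-SVP the barrier, counted from the separated molecules, rises by 6.7 kcal/mol; both barriers are in electronic energy in the gas phase. Its companion is a 4.3 kcal/mol reaction energy between the separate, relaxed molecules of the two sides, in electronic energy at ωB97M-V/def2-TZVP//B3LYP-D3(BJ)/def2-SVP in the gas phase.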